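Let us begin with what the forecaster has on the board, and what is missing from it. It has the two drawn molecules, the list of bonds that change, the method and the medium. It has no energy, no optimised geometry, no bond order. We stand in the same place for a while and read only the drawing.

To fix names: partner A is `C/[N:1]=[N:6]/[CH3:5]`, which bears N1, H5, C5 and N6, and partner B is `[H]/[N:3]=[CH:8]\C`, which bears N3 and C8. In the drawing the hydrogen H5 leaves the methyl carbon C5, so C5-H5 breaks. That hydrogen goes to the imine nitrogen, where H5-N3 forms. At the other end of the azo unit, N1-C8 forms. The drawn double bonds change as well: C5-N6 rises to a double bond, N1-N6 drops to a single bond, and C8-N3 drops to a single bond. Follow the atoms round, N1, N6, C5, H5, N3, C8, and we are back at N1; that is a ring of six atoms at the transition state.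

Now the forecast. The forecaster pictured a group transfer of the ene type through that cyclic array. It reasoned that neither molecule carries a group that would polarise it. The forecaster argued that no charge-separated route should therefore be open to ease the climb. It thought that moving a hydrogen from a saturated carbon to nitrogen would be costly in itself. It also assumed that both molecules would have to be distorted to reach the organised ring. The forecaster judged that the exchange of bonds should pay back only mildly. From all this it expected a costly climb. For the geometry, the forecaster reasoned that an unpolarised transition state of this type should change its bonds fairly evenly. It expected the carbon-hydrogen bond to be stretched partway toward rupture, and it expected the nitrogen-carbon contact to stay short of a full bond. With making and breaking pictured as about equally advanced, the forecaster concluded that the saddle point should lie in the middle of the path.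

We turn to the optimised structures, geometry to begin with. The hydrogen starts with a C5-H5 distance of 1.10 Å at the reactant end of the path, and the saddle point shows a C5-H5 distance of 1.44 Å at the transition state. The forecast of 1.35 Å for C5-H5 was 0.09 Å too short, which counts as a hit. On the receiving side we find an H5-N3 distance of 1.25 Å, against an H5-N3 distance of 1.02 Å at the product end of the path. Across the ring, the heavy-atom contact has an N1-C8 distance of 2.27 Å at the transition state, and at the end it reaches an N1-C8 distance of 1.48 Å at the product end of the path. For this distance, the blind forecast of 2.05 Å for N1-C8 at the transition state was 0.22 Å too short.

What moves at the saddle point? The structure has a single imaginary frequency of 1321i cm-1. Within that mode, of the stretching of the three forming and breaking bonds in the imaginary mode, C5-H5 makes up 55%, and of the stretching of the three forming and breaking bonds in the imaginary mode, H5-N3 makes up 44%. For the third bond, of the stretching of the three forming and breaking bonds in the imaginary mode, N1-C8 makes up 0%.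

Lengths alone do not tell us how far each bond has come, and for that we need a convention: the bond orders are of Wiberg's kind, in the IAO basis and the charges are IAO charges, at B3LYP-D3(BJ)/def2-SVP. In these terms C5-H5 stands at 58% of its change in bond order at the transition state, and H5-N3 stands at 54% of its change in bond order. Then, N1-C8 stands at 28% of its change in bond order. The bonds thus change less evenly than the forecaster expected, with N1-C8 lagging behind the other two. Side by side, the bond order of H5-N3 at the transition state, 0.50, is larger than that of N1-C8, 0.26. The charge that passes between the molecules can be read too: partner A has taken up 0.10 e of charge at the transition state. As a measure over the whole ring the calculation yields a synchronicity of 0.80 at the transition state, and on average the three forming and breaking bonds stand at 47% of their change in bond order at the transition state. Where the saddle point sits on the path: the blind forecast that the transition state would be central holds: the saddle point is central.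

The energies remain, and we state their convention once: the level is ωB97M-V/def2-TZVP//B3LYP-D3(BJ)/def2-SVP in the gas phase and the energies are given in electronic energy, unless something else is named; a barrier is counted from the complex of the two partners. From end to end the path has a -8.6 kcal/mol reaction energy in electronic energy between the minima at the two ends of the path at ωB97M-V/def2-TZVP//B3LYP-D3(BJ)/def2-SVP in the gas phase. The climb to the six-atom ring comes out as a barrier of 33.0 kcal/mol in electronic energy above the complex of the two partners at ωB97M-V/def2-TZVP//B3LYP-D3(BJ)/def2-SVP in the gas phase. On that height, the blind forecast of 35.0 kcal/mol for the barrier in electronic energy above the complex of the two partners at ωB97M-V/def2-TZVP//B3LYP-D3(BJ)/def2-SVP in the gas phase was 2.0 kcal/mol too high, which counts as a hit.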